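`C[Si](C)(C)[C:5]1=[CH:10][C@@H:7]2[O:8][C:6](=O)[C@@:9]1(F)[CH:4]=[CH:1]2`

A fluorine atom on C9 and a trimethylsilyl group on the adjacent alkene carbon C5 stand next to the reacting atoms in `C[Si](C)(C)[C:5]1=[CH:10][C@@H:7]2[O:8][C:6](=O)[C@@:9]1(F)[CH:4]=[CH:1]2>>O=[C:6]=[O:8].C[Si](C)(C)[c:5]1[c:9](F)[cH:4][cH:1][cH:7][cH:10]1`. As drawn, from left to right, this step is a retro-Diels-Alder loss of carbon dioxide from the bicyclic adduct of a 2-pyrone and an alkyne. The left side holds one molecule, a bicyclic compound with C7 and C9 as its bridgeheads; C7 carries a hydrogen and C9 carries the fluorine. Three two-atom bridges join these bridgeheads: the alkene C5-C10, the alkene C4-C1, and the ester link made of O8 and the carbonyl carbon C6. The right side holds two molecules. One is carbon dioxide, built from C6, O8 and the carbonyl oxygen of the ester link. The other is a benzene ring of C1, C4, C5, C7, C9 and C10, with the fluorine on C9 and the trimethylsilyl group on its ring neighbour C5. Two bonds break: C9-C6 at the bridgehead that bears fluorine, and C7-O8 at the bridgehead that bears hydrogen. The drawing has no bond between atoms that were unbonded on the left. O8-C6 rises to a double bond. C9-C4, C9-C5, C1-C7 and C7-C10, single as drawn on the left, gain double-bond character as bonds of the benzene ring. The drawn double bonds C4-C1 and C5-C10 are ring bonds of that benzene on the right. The two reaction energies told here are taken between the separate, relaxed molecules of the two sides, as the product side's energy less the reactant side's; throughout this class one molecule becomes two; the level is B3LYP-D3(BJ)/def2-SVP in the gas phase, for geometries and harmonic frequencies too; each species counts as an ideal gas at 1 atm, 298.15 K. The correction of this step is -13.1 kcal/mol: its reaction energy is -49.0 kcal/mol in electronic energy and -62.1 kcal/mol in free energy. One molecule ends as two, so vibration has turned into free motion: the entropy term alone comes to -12.4 kcal/mol; beside the entropy term stands -0.7 kcal/mol of zero-point energy and thermal enthalpy. Leaving the class aside and counting all 8,144 computed steps in which one molecule becomes two, none larger than 24 non-hydrogen atoms, the median of the corrections is -15.1 kcal/mol and four in five fall between -17.1 kcal/mol and -13.3 kcal/mol; without a class to go by, the estimate is the electronic reaction energy less 15.1 kcal/mol, give or take 2.0 kcal/mol. That margin comes from the steps counted, most of which lose a small molecule, and does not hold for every class: many steps that split a molecule take off about 18 kcal/mol. Narrowed to this class (367 counted steps) the median correction is -13.5 kcal/mol and four in five fall between -14.4 kcal/mol and -12.9 kcal/mol; this step lies inside that range. The class's rule gives a further step's reaction energy in free energy as its electronic reaction energy less 13.5 kcal/mol, give or take 0.9 kcal/mol (how far that range reaches from its median); both margins are on the correction between the two kinds of energy, neither on the level's own error. For this step the coarser estimate is -64.1 kcal/mol, the computed value -62.1 kcal/mol: 2.0 kcal/mol away, inside the coarser rule's margin of 2.0 kcal/mol. By the class's rule the estimate is -49.0 kcal/mol less 13.5 kcal/mol, or -62.5 kcal/mol: a gap of 0.4 kcal/mol to the computed -62.1 kcal/mol, inside that rule's margin of 0.9 kcal/mol; of the two the class's rule lands nearer.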